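In `OC[CH2:2][C@H:3]1C[O:8]1` the carbon C3 belongs to a three-membered ether ring, where it is bonded to the ring oxygen O8 and to a ring methylene group. C3 also carries the hydrogen H3 and the methylene carbon C2. C2 is the inner end of a two-carbon chain whose outer carbon bears a hydroxyl group. The products are `C1[O+:8]=[C-:3]1` and `OC[CH3:2]`. Reading one side against the other, the bond C2-C3 breaks, the bond C3-H3 breaks, and the bond C2-H3 forms, so the side chain leaves as ethanol and takes along the hydrogen that stood on C3. The ring fragment that remains is drawn with a negative formal charge on C3, a positive formal charge on O8 and a double bond between them, so C3-O8 rises to a double bond. At the saddle point the reacting atoms C2, C3 and H3 form a ring of three atoms. The saddle point and the minima on both sides of it were optimised at B3LYP-D3(BJ)/def2-SVP, and every other level enters as a single point on these geometries. How high is the barrier of this step at the level of the geometries? How high is it at the other levels, and by how much does the number move from one level to the next? For the energies a convention is needed: what follows is electronic energy at B3LYP-D3(BJ)/def2-SVP in the gas phase wherever nothing else is named, with each barrier counted from the minimum at the reactant end of the path. For the climb to the saddle point the calculation gives the following: with the saddle point and the minima on both sides kept as optimised at B3LYP-D3(BJ)/def2-SVP, the barrier in electronic energy above the minimum at the reactant end of the path in the gas phase comes to 89.0 kcal/mol at B3LYP/def2-SVP, 93.7 kcal/mol at ωB97M-V/def2-TZVP and 88.5 kcal/mol at B3LYP-D3(BJ)/def2-SVP. The reaction energies form a second set of numbers. At the level of the geometries the calculation gives a reaction energy of 58.3 kcal/mol in electronic energy between the minima at the two ends of the path at B3LYP-D3(BJ)/def2-SVP in the gas phase. With the same functional and the dispersion term left out it gives a reaction energy of 56.5 kcal/mol in electronic energy between the minima at the two ends of the path at B3LYP/def2-SVP//B3LYP-D3(BJ)/def2-SVP in the gas phase. The other functional gives a reaction energy of 55.5 kcal/mol in electronic energy between the minima at the two ends of the path at ωB97M-V/def2-TZVP//B3LYP-D3(BJ)/def2-SVP in the gas phase. Now the shifts of the barrier, in the same order of levels. As for the dispersion term, at B3LYP-D3(BJ)/def2-SVP, in electronic energy, the D3(BJ) dispersion term moves the barrier, counted from the minimum at the reactant end of the path, by 0.5 kcal/mol, which counts as about the same. As for the change of functional and basis set, going from B3LYP-D3(BJ)/def2-SVP to ωB97M-V/def2-TZVP//B3LYP-D3(BJ)/def2-SVP, in electronic energy in the gas phase, raises the barrier, counted from the minimum at the reactant end of the path, by 5.2 kcal/mol.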